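What has to be known first? The structures: `c1c([c:4](c(NC(=O)C2CCCCCC2)c(=O)n1Cc1ccc(cc1)F)[O-:3])Br.c1(ccc(cc1)F)[CH2:8][Br:2]>>[c:4]1([O:3][CH2:8]c2ccc(F)cc2)c(c(=O)n(Cc2ccc(F)cc2)cc1Br)NC(C1CCCCCC1)=O.[Br-:2]`. The forecaster pictured O3 attacking C8 from the back, with bromide leaving from the opposite side.

What happens here is an SN2 attack on an alkyl halide by an aryloxide.

The drawing settles the bookkeeping. In the substrate the negative charge is drawn on O3, which is bonded to C4 of the ring. In the fluorobenzyl bromide, C8 carries Br2. O3-C8 forms and C8-Br2 breaks.

What must be asked next is how willing each partner is. The forecaster judged O3 a weak nucleophile for an anion. It reasoned that the charge would spread through C4 into the ring and onto the ring carbonyl. The neighbouring bromine was thought to withdraw electron density. The adjacent amide hydrogen might hold the charge on O3.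

And the other partner? A benzylic bromide should be a very good electrophile, and bromide should be a good leaving group. The forecaster expected the binding between the ion and the polar molecule to be largely lost at the transition state. It argued that the good electrophile and leaving group should keep the barrier in check. It reasoned that this stabilised oxyanion would need somewhat more than a simple phenoxide.

What about the geometry? The forecaster expected a fairly balanced transition state, since the stabilised anion should reduce the driving force. That transition state should have C8-Br2 stretched beyond its reactant length and O3-C8 longer than in the product.

Now each question can go to the calculation.

The source of the energies and coordinates is OrbMol v2, which is a neural network potential.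

The scale is gas-phase electronic energy, from the partners' complex, except where stated.

How high is the climb? The calculation finds a barrier of 16.9 kcal/mol. The blind forecast of 15.0 kcal/mol for the barrier turned out 1.9 kcal/mol too low. One starting conformer stands behind the barrier.

What do the bonds look like at the transition state? Bond orders (Wiberg) and charges come from GFN2-xTB. The computed structure has O3-C8 with a bond order of 0.40 at the transition state, C8-Br2 with a bond order of 0.35 and C4-O3 with a bond order of 1.31.

Which distances belong to the leaving bromide? The reactant side has C8-Br2 measuring 1.98 Å at the reactant end of the path, and the saddle point has a C8-Br2 length of 2.65 Å at the saddle point. The guess of 2.38 Å for C8-Br2 was 0.27 Å too short.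

The oxygen side remains to be asked about. The product has an O3-C8 separation of 1.47 Å at the product end of the path, and the saddle point has an O3-C8 distance of 1.91 Å at the saddle. The forecast of 2.00 Å for O3-C8 ended up 0.09 Å too long. The potential imitates ωB97M-V in def2-TZVPD.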